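Start at the reactant end of the path, before any bond has started to change. Two molecules lie there, still unjoined, and the whole step reads `[CH:7]#[N+:8][S-:6].COC(=O)[C:5]#[C:4]c1ccccc1>>COC(=O)[c:5]1[s:6][n:8][cH:7][c:4]1-c1ccccc1`. As drawn, from left to right, this step is a 1,3-dipolar cycloaddition of a nitrile sulfide to an alkyne.

The nitrile sulfide is a chain of three heavy atoms, C7, N8 and S6. C7 carries one hydrogen and is drawn with a triple bond to N8. N8 stands in the middle of the chain and carries the formal plus charge. S6 is bonded to N8 alone and carries the formal minus charge. The two ends of this chain are the atoms that take up new partners: C7 at one end, S6 at the other.

The alkyne has C4 and C5 joined by a triple bond, and neither of these carbons bears a hydrogen. C5 bears the methyl ester group, attached through its carbonyl carbon. C4 bears the phenyl ring directly. Each alkyne carbon therefore carries one group, and the two groups differ.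

Two bonds form in this step. C7-C4 forms, joining the hydrogen-bearing end of the chain to the carbon with the phenyl ring. S6-C5 forms, joining the sulfur end to the carbon with the ester group.

Now the bonds already present. C7-N8 is drawn triple in the reactant and double in the product. C4-C5 is likewise drawn triple in the reactant and double in the product. The bond between sulfur and nitrogen stands on both sides of the arrow, and the formal charges are gone from the product.

Nothing leaves, so the product holds every atom of both reactants. It is drawn with a five-membered ring containing one sulfur and one nitrogen. Going round that ring: C5, S6, N8, C7, C4, and back to C5. The ester group stays on C5, next to S6. The phenyl ring stays on C4, next to C7, and C7 keeps its hydrogen, next to N8.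

How far have C7-C4 and S6-C5 come at the saddle point, and where does that stand among steps of this class?

Energies are electronic, at B3LYP-D3(BJ)/def2-SVP in the gas phase, counted from the complex of the two partners; how far a bond has come means the share made of its change in Wiberg bond order between the path's two ends. 12.8 kcal/mol is the barrier, -77.4 kcal/mol the reaction energy. The saddle point has C7-C4 at 2.45 Å (bond order 0.17) and S6-C5 at 2.62 Å (bond order 0.22). At the saddle point the two forming bonds have come 16% of their way on the mean; its class, 205 steps computed alike, has a median of 18%, with eight of ten from 16% to 20%: this step lies at the lower edge of that span, within a point of its end. Halved at the median of their reaction energies, -75.4 kcal/mol, these steps show a median of 17% at the saddle points of the more downhill half and of 19% in the other half: in this class the bonds have come less far at the saddle points of the more downhill steps; this step is of the more downhill half. Taken class by class, 87 classes computed alike: the classes' saddle points lie at a median of 27% in the third with the most downhill median reaction energies (-107.9 kcal/mol to -31.5 kcal/mol), 39% in the middle third, 51% in the third at the uphill end (-9.5 kcal/mol to +39.7 kcal/mol); this step's class, at -75.4 kcal/mol, belongs to the first third; for related steps textbooks know this direction, the more downhill the earlier the saddle point, as the Hammond postulate. A next step of this step's class has 2 points to allow for around the class's median: eight of ten or more of its steps keep within that; less far the more downhill that next step is.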